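`N#CC[C@H:2]1[CH2:3][CH2:6][C:8]1=O`

Start with the bonds at stake, C2-C3, C6-C8, C2-C8 and C3-C6, and read them off the reaction as drawn: `N#CC[C@H:2]1[CH2:3][CH2:6][C:8]1=O>>N#CC[CH:2]=[C:8]=O.[CH2:3]=[CH2:6]`. The step drawn here, read from left to right, is a [2+2] cycloreversion of a cyclobutanone to a ketene and an alkene.

Take the reactant, `N#CC[C@H:2]1[CH2:3][CH2:6][C:8]1=O`. What do you see in it? You see a four-membered ring of carbons, with C2 joined to C3, C3 to C6, C6 to C8, and C8 back to C2. What sits on each of these atoms? C8 is the carbonyl carbon: it bears a doubly bonded oxygen and has no hydrogen. C3 and C6 are plain methylene carbons with two hydrogens each. C2 carries one hydrogen and a cyanomethyl side chain, which is a methylene group with the cyano group at its end, and the drawing marks C2 as a stereocentre.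

Which bonds break? Two ring bonds do, C2-C3 and C6-C8, and you can check that these two share no atom. What about the other two ring bonds? C2-C8 rises to a double bond, and C3-C6 rises to a double bond as well.

What do you have at the end? You have two molecules where there was one. The ketene is `N#CC[CH:2]=[C:8]=O`: C8 now bears double bonds to C2 and to oxygen, and C2 has its hydrogen and its side chain but is a stereocentre no longer. The alkene is ethene, `[CH2:3]=[CH2:6]`, made up of C3 and C6 as two methylene ends. The cyano group and the methylene group beside it keep all their bonds as drawn.

B3LYP-D3(BJ)/def2-SVP, gas phase, for energies, geometries and harmonic frequencies alike; in this class one molecule passes through the saddle point, and both barriers count from the reactant at its lowest located minimum. Added here is the change in zero-point energy, the energy that a molecule's vibrations keep even at absolute zero. The barrier goes from 51.7 kcal/mol in electronic energy to 49.3 kcal/mol with zero-point energy: by -2.4 kcal/mol. 44 reactions of the class are counted: their median correction is -2.2 kcal/mol, and four of five run from -2.6 kcal/mol to -2.0 kcal/mol. For a further reaction of the class: its electronic barrier less 2.2 kcal/mol, margin 0.4 kcal/mol: enough in at least four of five counted reactions. 51.7 kcal/mol less 2.2 kcal/mol leaves 49.5 kcal/mol; computed: 49.3 kcal/mol; the gap, 0.2 kcal/mol, lies inside the margin.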